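As drawn in `O=[N+]([O-])c1ccc([C:5]#[N+:7][O-:6])cc1.COC(=O)[C:1]#[C:9]C(F)(F)F>>COC(=O)[c:1]1[c:5](-c2ccc([N+](=O)[O-])cc2)[n:7][o:6][c:9]1C(F)(F)F`, C5 of `O=[N+]([O-])c1ccc(C#[N+][O-])cc1` carries a para-nitrophenyl ring, C1 of `COC(=O)[C:1]#[C:9]C(F)(F)F` carries the methyl ester group, and C9 carries the trifluoromethyl group. The step drawn here, read from left to right, is a 1,3-dipolar cycloaddition of a nitrile oxide to an alkyne.

Take the nitrile oxide: its chain runs from the ring carbon through C5 and N7 to O6. C5-N7 is drawn as a triple bond, N7 has a formal plus charge and O6 a formal minus charge. The nitro group stands para to C5 on the six-membered ring and carries its own pair of formal charges, but none of its bonds changes in this step.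

Now the alkyne: C1-C9 is drawn as a triple bond, and neither of its carbons bears a hydrogen. The two ends carry different groups: the carbonyl carbon of the ester is attached to C1, and the carbon with three fluorines is attached to C9. Two ways of pairing the ends can be drawn. The pairing in this reaction joins C5 to C1 and O6 to C9.

Two bonds form: C5-C1, between carbons, and O6-C9, between oxygen and carbon. As drawn, no bond breaks. C5-N7 and C1-C9, triple bonds in the reactants, are double bonds in a Kekulé drawing of the product. N7-O6 is drawn as a single bond on both sides. At the saddle point the reacting atoms C5, N7, O6, C9 and C1 form a ring of five atoms.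

The product holds a new five-membered ring, an isoxazole, in which C5 bears the para-nitrophenyl ring, C1 the ester group and C9 the trifluoromethyl group, while N7 and O6 bear no substituent.

Barriers from the separated molecules, in electronic energy, in the gas phase, on geometries optimised at B3LYP-D3(BJ)/def2-SVP. The barrier of this step: 5.0 kcal/mol at B3LYP-D3(BJ)/def2-SVP; 8.0 kcal/mol at ωB97M-V/def2-TZVP; the move, +3.0 kcal/mol. That move has a median of +4.4 kcal/mol in its class (111 steps computed alike) and runs from +3.4 kcal/mol to +6.1 kcal/mol in eight of ten: this step lies under the lower end of that span. Add the class's median to a barrier at B3LYP-D3(BJ)/def2-SVP: in eight of ten or more of these steps the sum lay within 1.7 kcal/mol of the barrier at ωB97M-V/def2-TZVP; on a next step of the class allow for as much. For this step too the sum came within the allowance: 9.4 kcal/mol, 1.4 kcal/mol from its barrier at ωB97M-V/def2-TZVP; the allowance is the longer of the span's two sides, so a step beyond the span's nearer end can still lie within the allowance; without the median added the miss is 3.0 kcal/mol; this step is one of the 111 steps counted.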